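Start with the groups on the two reacting atoms, which you can read straight off the drawing: `C[Si-:9](C)[S@H+:3]C1(c2cccc(Cl)c2)CC1>>C[SiH:9](C)[S:3]C1(c2cccc(Cl)c2)CC1`. As drawn, from left to right, this step is a shift of a hydrogen from sulfur to silicon in the Lewis adduct of a silylene with a single thiol molecule, the second half of the insertion into the S-H bond, computed in the gas phase. What sits on silicon? Si9 carries two methyl groups and a formal negative charge, and its third bond runs to S3. And on sulfur? S3 carries a formal positive charge, the hydrogen H3 and a carbon of a three-membered carbon ring. That ring carbon stands next to the reacting atoms and also bears a phenyl ring with a chlorine in the meta position; the other two atoms of the three-membered ring are methylene groups. The two formal charges of the reactant therefore stand on directly bonded atoms. Which bonds change? Si9-H3 forms and S3-H3 breaks, and H3 is the one atom that changes partners. What is new in the product, `C[SiH:9](C)[S:3]C1(c2cccc(Cl)c2)CC1`? It carries no formal charges, Si9 now bears the former H3 beside its two methyl groups and S3, and S3 is left with Si9 and the ring carbon. Electronic energies in the gas phase, barriers from the reactant at its lowest located minimum; both levels on geometries from B3LYP-D3(BJ)/def2-SVP. The barrier of this step: 10.5 kcal/mol at B3LYP-D3(BJ)/def2-SVP; 15.3 kcal/mol at ωB97M-V/def2-TZVP; the move, +4.8 kcal/mol. The moves of 141 steps computed alike in its class have the median +3.7 kcal/mol; the middle eight tenths reach from +2.9 kcal/mol to +4.8 kcal/mol: this step lies at the upper edge of that span. The barrier at ωB97M-V/def2-TZVP of a next step computed alike is estimated by its barrier at B3LYP-D3(BJ)/def2-SVP with the class's median added, give or take 1.1 kcal/mol: of the steps counted, eight of ten or more bear that out. If nothing is added, this step's barrier at B3LYP-D3(BJ)/def2-SVP is 4.8 kcal/mol off the one at ωB97M-V/def2-TZVP; adding the median gives 14.2 kcal/mol and leaves 1.1 kcal/mol: within the allowance. This step is one of the 141 steps counted.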